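`CS[c:7]1o[cH:3][cH:5][cH:1]1.C1CC1[CH:2]=[O:8]>>CS[C@@:7]12O[C@@H:3]([CH:5]=[CH:1]1)[O:8][C@H:2]2C1CC1`

`CO[c:7]1o[cH:3][cH:5][cH:1]1.C1CC1[CH:2]=[O:8]>>CO[C@@:7]12O[C@@H:3]([CH:5]=[CH:1]1)[O:8][C@H:2]2C1CC1`

The two reactions drawn here belong to one class: read from left to right, each is a hetero-Diels-Alder reaction of a diene with a heterodienophile.

The single change between the two structures is the group on C7: a methylthio group in the methylthio member, a methoxy group in the methoxy member. That group sits directly on an atom that gains a bond. C7 belongs to a furan, a five-membered ring in which one oxygen links C7 to C3, while C1 and C5 complete the path between them. The partner in both members is an aldehyde, with C2 as the carbonyl carbon, O8 as its oxygen and a cyclopropyl ring on C2. Two bonds form: C7-C2 joins the substituted furan carbon to the aldehyde carbon, and C3-O8 joins the furan carbon on the other side of the ring oxygen to the aldehyde oxygen. No bond breaks as drawn. C2-O8 drops to a single bond, as do C7-C1 and C5-C3, and C1-C5 rises to a double bond. Each product is a bicycle of seven ring atoms with C7 and C3 as bridgeheads, linked by the furan oxygen, by C1-C5 and by C2-O8. C7 still carries its methylthio or methoxy group, and C2 its cyclopropyl ring.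

The zero of both barriers is the separated molecules; a gap is called only where it is larger than 1.0 kcal/mol; electronic energy and the gas phase hold for every barrier here; the energies at both levels rest on the geometries optimised at B3LYP-D3(BJ)/def2-SVP.

At B3LYP/def2-SVP, the methylthio member has a barrier of 35.6 kcal/mol and the methoxy member one of 34.4 kcal/mol: the methoxy member has the lower one, by 1.2 kcal/mol.

The methylthio member's barrier stands at 26.8 kcal/mol and the methoxy member's at 26.8 kcal/mol at B3LYP-D3(BJ)/def2-SVP; no gap shows to the tenth: too close to call.

Set against B3LYP/def2-SVP, B3LYP-D3(BJ)/def2-SVP moves the methylthio member's barrier by -8.8 kcal/mol and the methoxy member's by -7.6 kcal/mol: the gap (the methoxy member's barrier less the methylthio member's) goes from -1.2 kcal/mol to 0.0 kcal/mol and so moves by 1.2 kcal/mol.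

Across 509 counted pairs of 516 reactions in this class, by size, the median move is 7.2 kcal/mol for a barrier and 0.3 kcal/mol for a gap, and eight gaps of ten move by 0.8 kcal/mol or less; 349 of the pairs have a gap that is called at B3LYP/def2-SVP: at B3LYP-D3(BJ)/def2-SVP the order is kept in 322 of these, turned round in 2 and too close to call in 25; this pair is among those counted.

When a further pair of the class is taken up, what the gap is at B3LYP/def2-SVP serves as the estimate at B3LYP-D3(BJ)/def2-SVP, and 0.8 kcal/mol is what eight of ten keep within; against a gap's 0.3 kcal/mol, a barrier's own median move is 7.2 kcal/mol: twice as much or more; these numbers leave aside how near either level comes to the truth.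

This pair's own move of the gap, 1.2 kcal/mol, lies beyond the 0.8 kcal/mol of eight in ten; the order of the two is called at B3LYP/def2-SVP and too close to call at B3LYP-D3(BJ)/def2-SVP.

How often such an estimate holds was counted on some computed cases of the class; for further cases it may hold less often.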